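`C/[CH:3]=[CH:6]/[CH:2]=[CH:9]/Cl.C[C:8]#[C:4]C#N`

The ring in which the bonds change holds six atoms: C3, C6, C2 and C9 of the chain in `C/[CH:3]=[CH:6]/[CH:2]=[CH:9]/Cl`, and C8 and C4 of the triple bond in `C[C:8]#[C:4]C#N`. The two molecules combine to `C[C@@H:3]1[CH:6]=[CH:2][C@H:9](Cl)[C:4](C#N)=[C:8]1C`. The step drawn here, read from left to right, is a Diels-Alder reaction with an alkyne as the dienophile.

In the drawn structures, C3 carries a methyl group and C9 a chlorine atom, while C8 carries a methyl group and C4 the cyano group. C3-C8 forms and C9-C4 forms, which closes the ring. C6-C2 rises to a double bond, C3-C6 and C2-C9 each drop to a single bond, and C8-C4 drops from a triple to a double bond. How high is the barrier to this reorganisation? How far does that figure move with the kind of energy, with the level of theory and with a continuum solvent? And where does the path end?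

The level is ωB97M-V/def2-TZVP//B3LYP-D3(BJ)/def2-SVP in the gas phase, the energies are given in electronic energy and a barrier is counted from the separated molecules, unless something else is named. For the saddle point, the calculation finds a barrier of 25.2 kcal/mol at ωB97M-V/def2-TZVP//B3LYP-D3(BJ)/def2-SVP in the gas phase, in electronic energy, above the separated molecules.

Zero-point energy is the vibrational energy that a molecule keeps even at absolute zero. Including this term gives a barrier of 26.6 kcal/mol at ωB97M-V/def2-TZVP//B3LYP-D3(BJ)/def2-SVP in the gas phase, in electronic energy with zero-point energy, above the separated molecules. Enthalpy is the next kind, with a barrier of 25.8 kcal/mol at ωB97M-V/def2-TZVP//B3LYP-D3(BJ)/def2-SVP in the gas phase, in enthalpy, above the separated molecules. Its shift can be stated directly: going from electronic energy to enthalpy at B3LYP-D3(BJ)/def2-SVP in the gas phase moves the barrier, counted from the separated molecules, by 0.6 kcal/mol: the two values count as about the same. Free energy brings a barrier of 39.0 kcal/mol at ωB97M-V/def2-TZVP//B3LYP-D3(BJ)/def2-SVP in the gas phase, in free energy (harmonic, 1 atm), above the separated molecules. The treatment of the low modes leads to a barrier of 39.3 kcal/mol at ωB97M-V/def2-TZVP//B3LYP-D3(BJ)/def2-SVP in the gas phase, in free energy (low modes after Grimme, 1 atm), above the separated molecules. A change of standard state leads to a barrier of 37.1 kcal/mol at ωB97M-V/def2-TZVP//B3LYP-D3(BJ)/def2-SVP in the gas phase, in free energy (harmonic, 1 M), above the separated molecules. With both choices made, the saddle point stands at a barrier of 37.5 kcal/mol at ωB97M-V/def2-TZVP//B3LYP-D3(BJ)/def2-SVP in the gas phase, in free energy (low modes after Grimme, 1 M), above the separated molecules.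

The geometries now stay fixed while the method for the energy changes: one set of structures, the saddle point and the minima on both sides as optimised at B3LYP-D3(BJ)/def2-SVP, gives a barrier in electronic energy above the separated molecules in the gas phase of 18.9 kcal/mol at B3LYP-D3(BJ)/def2-SVP, 22.7 kcal/mol at M06-2X/6-31G(d), 25.2 kcal/mol at ωB97X-D/6-311+G(d,p) and 25.2 kcal/mol at ωB97M-V/def2-TZVP. Taken one at a time, from B3LYP-D3(BJ)/def2-SVP to M06-2X/6-31G(d)//B3LYP-D3(BJ)/def2-SVP the barrier, counted from the separated molecules, rises by 3.8 kcal/mol; both barriers are in electronic energy in the gas phase. Likewise, from B3LYP-D3(BJ)/def2-SVP to ωB97X-D/6-311+G(d,p)//B3LYP-D3(BJ)/def2-SVP the barrier, counted from the separated molecules, rises by 6.3 kcal/mol; both barriers are in electronic energy in the gas phase.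

Solvent comes last, in four continuum treatments. In the first, the barrier, counted from the separated molecules, moves by 1.0 kcal/mol on the way from the gas phase into a conductor-like polarizable continuum model of acetonitrile, at B3LYP-D3(BJ)/def2-SVP, in electronic energy: the two values count as about the same. In the second, the barrier, counted from the separated molecules, moves by 0.7 kcal/mol on the way from the gas phase into the SMD (solvation model based on density) continuum model of acetonitrile, at B3LYP-D3(BJ)/def2-SVP, in electronic energy: the two values count as about the same. In the third, the barrier, counted from the separated molecules, moves by 0.4 kcal/mol on the way from the gas phase into a conductor-like polarizable continuum model of toluene, at B3LYP-D3(BJ)/def2-SVP, in electronic energy: the two values count as about the same. In the fourth, the barrier, counted from the separated molecules, moves by 0.7 kcal/mol on the way from the gas phase into the SMD (solvation model based on density) continuum model of toluene, at B3LYP-D3(BJ)/def2-SVP, in electronic energy: the two values count as about the same.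

The step shows a reaction energy of -55.2 kcal/mol at B3LYP-D3(BJ)/def2-SVP in the gas phase, in electronic energy, between the minima at the two ends of the path. The path ends with a reaction energy of -58.6 kcal/mol at ωB97M-V/def2-TZVP//B3LYP-D3(BJ)/def2-SVP in the gas phase, in electronic energy, between the minima at the two ends of the path.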